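`Cl[C:1]([CH:8]=[CH2:4])=[CH2:5].CN(C)C(=O)[CH:2]=[CH2:7]`

Student: When I quote a barrier for this cycloaddition, how much does the number depend on the level behind it?

Tutor: Start with the ring of atoms in which the bonds change. At the saddle point the six reacting atoms C1, C8, C4, C2, C7 and C5 form a ring, and the shape is exo with the diene s-cis. The diene is `Cl[C:1]([CH:8]=[CH2:4])=[CH2:5]`, with chlorine on C1. Its partner is `CN(C)C(=O)[CH:2]=[CH2:7]`, with the dimethylamide group attached through the carbonyl carbon to C2. Follow the ring round. C4-C2 forms, and C5-C7 forms. C4-C8 drops to a single bond, C1-C5 drops to a single bond, and C2-C7 drops to a single bond. C8-C1 rises to a double bond. The product is the cyclohexene `CN(C)C(=O)[C@H:2]1[CH2:4][CH:8]=[C:1](Cl)[CH2:5][CH2:7]1`, where C1 still bears the chlorine and C2 still bears the amide carbonyl.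

Now the energies need a convention. Here the level is B3LYP-D3(BJ)/def2-SVP in the gas phase and the energies are given in electronic energy, unless something else is named; a barrier is counted from the separated molecules. The saddle point and the minima on both sides were optimised at that level, and every other level is a single point on those geometries.

That leaves three questions. What does the dispersion term do to the barrier? What does the step to the other basis set do? What does the step to the other functional, in that same basis set, do?

Take the dispersion term to begin with: at B3LYP-D3(BJ)/def2-SVP, in electronic energy, the D3(BJ) dispersion term lowers the barrier, counted from the separated molecules, by 9.2 kcal/mol.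

Next keep the dispersion term and change the basis set. The calculation gives this result: in electronic energy in the gas phase, the change from B3LYP-D3(BJ)/def2-SVP to B3LYP-D3(BJ)/def2-TZVP//B3LYP-D3(BJ)/def2-SVP raises the barrier, counted from the separated molecules, by 3.5 kcal/mol.

Then change the functional as well. According to the calculation, in electronic energy in the gas phase, the change from B3LYP-D3(BJ)/def2-SVP to PBE0-D3(BJ)/def2-TZVP//B3LYP-D3(BJ)/def2-SVP moves the barrier, counted from the separated molecules, by 0.3 kcal/mol, which counts as about the same.

With the shifts told, you can see the barriers themselves, in the same order of levels. The starting value is a barrier of 8.8 kcal/mol in electronic energy above the separated molecules at B3LYP-D3(BJ)/def2-SVP in the gas phase. Leaving the dispersion term out, the calculation gives a barrier of 18.1 kcal/mol in electronic energy above the separated molecules at B3LYP/def2-SVP//B3LYP-D3(BJ)/def2-SVP in the gas phase. The second single point gives a barrier of 12.3 kcal/mol in electronic energy above the separated molecules at B3LYP-D3(BJ)/def2-TZVP//B3LYP-D3(BJ)/def2-SVP in the gas phase. The third single point gives a barrier of 9.1 kcal/mol in electronic energy above the separated molecules at PBE0-D3(BJ)/def2-TZVP//B3LYP-D3(BJ)/def2-SVP in the gas phase.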